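The alkyne `FC(F)(F)OC[C:6]#[CH:7]` is terminal: C7 bears one hydrogen, and C6 bears a methylene group, which is linked through an oxygen atom to a trifluoromethyl group. In the sulfenic acid `C[S:8][OH:3]`, S8 bears a methyl group and O3, and O3 bears H3. The product drawn is the vinyl sulfoxide `C[S@@:8](/[CH:7]=[CH:6]/COC(F)(F)F)=[O:3]`. As drawn, from left to right, this step is a syn addition of a sulfenic acid to an alkyne over five centres, giving the vinyl sulfoxide. The hydrogen H3 passes from O3 to C6: O3-H3 breaks and C6-H3 forms. In the same step C7-S8 forms, linking the sulfur atom to the terminal carbon of the alkyne. The triple bond C6-C7 is a double bond in the product. The sulfur-oxygen link, drawn single in the acid, is drawn double in the sulfoxide. In the product C6 bears the former H3 and the methylene group, C7 bears S8 and its original hydrogen, and H3 and S8 stand on the same side of the double bond as drawn. S8 now bears the methyl group, O3 and C7, and the product is drawn with a defined configuration at sulfur. In this class two molecules meet at the saddle point; level, geometries and harmonic frequencies: B3LYP-D3(BJ)/def2-SVP; ideal gases, 298.15 K, 1 atm each; barriers count from the separated molecules. From electronic to Gibbs free energy a barrier adds three changes: zero-point energy, thermal enthalpy, and entropy times minus the temperature. A correction of +11.6 kcal/mol leads from this step's barrier of 5.5 kcal/mol in electronic energy to 17.1 kcal/mol in free energy. By itself the entropy term is +12.8 kcal/mol: two molecules that moved freely are one unit at the saddle point, and that motion is now vibration. A median correction of +10.7 kcal/mol comes from 338 counted steps of the class; the range +9.4 kcal/mol to +12.2 kcal/mol covers four of five; the step told here lies inside that range. To estimate a further step of this class, add 10.7 kcal/mol to its electronic barrier and expect to be within 1.5 kcal/mol, as for at least four in five counted steps. This step's own sum, 16.2 kcal/mol, misses the computed 17.1 kcal/mol by 0.9 kcal/mol: inside the margin.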